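In `CC(=O)[C:3]#[N+:2][O-:9].CO[C:1]#[CH:4]>>CO[c:1]1[c:3](C(C)=O)[n:2][o:9][cH:4]1` the bonds to be made are C3-C1 and O9-C4, and the atoms of N2-O9, C3-N2 and C1-C4 stay joined on both sides of the arrow.

As drawn, from left to right, this step is a 1,3-dipolar cycloaddition of a nitrile oxide to an alkyne.

The nitrile oxide, `CC(=O)[C:3]#[N+:2][O-:9]`, has the chain C3, N2, O9. C3 is joined to N2 by a drawn triple bond, N2 carries a formal positive charge and O9 a formal negative charge. C3 also bears an acetyl group, the one substituent of this molecule. The alkyne, `CO[C:1]#[CH:4]`, has a drawn triple bond between C1 and C4. C1 bears a methoxy group through its oxygen atom, and C4 bears a hydrogen atom.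

The labels fix which ends meet. C3, the carbon end of the nitrile oxide, bonds to C1, the alkyne carbon with the methoxy group. O9, the oxygen end, bonds to C4, the alkyne carbon with the hydrogen atom. The acetyl and methoxy groups stand outside the list of reacting bonds: their own bonds are drawn the same on both sides of the arrow.

In the product, `CO[c:1]1[cH:4][o:9][n:2][c:3]1C(C)=O`, the new bonds C3-C1 and O9-C4 close a ring of five atoms, an isoxazole. C3 now bears the acetyl group, C1 the methoxy group and C4 its hydrogen atom, and the two substituents stand on neighbouring ring carbons. The formal charges of the nitrile oxide are absent from the product as drawn.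

Geometries from B3LYP-D3(BJ)/def2-SVP; on them electronic energies in the gas phase, barriers from the separated molecules. The barrier of this step: 18.8 kcal/mol at M06-2X/def2-TZVP; 15.5 kcal/mol at ωB97M-V/def2-TZVP; the move, -3.3 kcal/mol. Over 111 steps of the class, computed alike, that change has a median of -2.9 kcal/mol; its middle eight tenths run from -3.8 kcal/mol to -1.5 kcal/mol: this step lies inside that span. In eight of ten or more of these steps the class's median, added to the barrier at M06-2X/def2-TZVP, gave the barrier at ωB97M-V/def2-TZVP to within 1.4 kcal/mol: on a next step of the class computed alike allow for that much. For this step too the sum came within the allowance: 15.9 kcal/mol, 0.4 kcal/mol from its barrier at ωB97M-V/def2-TZVP; taken as it is, the barrier at M06-2X/def2-TZVP misses that at ωB97M-V/def2-TZVP by 3.3 kcal/mol; this step is itself among the 111 steps counted.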